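Start with the groups around the atoms that react, as the drawing has them: `COC(OC)[C:4]1=[C:1](C(F)(F)F)[N:6](C)[C:3](=[O:5])[C:9]1=O>>COC(OC)[C:4](/[C:1](C(F)(F)F)=[N:6]/C)=[C:9]=O.[C-:3]#[O+:5]`. The step drawn here, read from left to right, is a loss of carbon monoxide from a pyrrole-2,3-dione to an imidoylketene.

The left side is one molecule, `COC(OC)[C:4]1=[C:1](C(F)(F)F)[N:6](C)[C:3](=[O:5])[C:9]1=O`, built on a five-membered ring of C4, C1, N6, C3 and C9. N6 carries a methyl group, C1 carries a trifluoromethyl group, and C4 carries a dimethoxymethyl group. C4 and C1 share the one carbon-carbon double bond of the ring. C3 sits between N6 and C9 and is double-bonded to O5, an amide carbonyl. C9 sits between C3 and C4 and carries a carbonyl oxygen of its own, a ketone.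

The right side is two molecules: the open-chain `C/[N:6]=[C:1](/[C:4](=[C:9]=O)C(OC)OC)C(F)(F)F` and carbon monoxide, `[C-:3]#[O+:5]`. Two bonds break, N6-C3 and C3-C9, and both are bonds to C3. No link appears between atoms that were unbonded on the left. C3 and O5 come away as carbon monoxide, with C3-O5 drawn double on the left and triple on the right, and with a formal minus charge on C3 and a formal plus charge on O5. N6-C1 rises to a double bond, an imine unit in which N6 has two neighbours, C1 and its methyl carbon. C4-C1 drops to a single bond. C9-C4 rises to a double bond, and C9 becomes the central carbon of the ketene unit, double-bonded to both C4 and its oxygen. The open chain runs from C9 through C4 and C1 to N6.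

All energies are electronic energies in the gas phase; each reaction energy is taken between the separate, relaxed molecules of the two sides; one set of geometries, optimised at B3LYP-D3(BJ)/def2-SVP, serves both levels. From B3LYP/def2-SVP to B3LYP-D3(BJ)/def2-SVP this step's reaction energy goes from 32.0 kcal/mol to 35.6 kcal/mol: a shift of +3.6 kcal/mol. Within the class, over 226 counted steps, the same change of level shifts the reaction energy by +3.9 kcal/mol in the median, by +3.4 kcal/mol to +4.2 kcal/mol in eight of ten; this step, one of those counted, lies inside that span. With a further step of this class in hand, add 3.9 kcal/mol to its reaction energy at B3LYP/def2-SVP to estimate the one at B3LYP-D3(BJ)/def2-SVP, allowing 0.5 kcal/mol (how far that span reaches from its median); that margin is on the change of level alone. Applied to this step, the rule turns 32.0 kcal/mol into 35.9 kcal/mol (plus 3.9 kcal/mol); the value computed at B3LYP-D3(BJ)/def2-SVP is 35.6 kcal/mol, 0.3 kcal/mol away, inside the margin. On the same geometries the more reliable ωB97M-V/def2-TZVP gives this step a reaction energy of +25.9 kcal/mol.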